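`C[C:9]1=[CH:1][CH:3]=[CH:7]C1.C[CH:2]=[O:8]>>C[C@@:9]12C[C@@H:7]([CH:3]=[CH:1]1)[O:8][C@H:2]2C`

`Cl[C:9]1=[CH:1][CH:3]=[CH:7]C1.C[CH:2]=[O:8]>>C[C@@H:2]1[C@@:9]2(Cl)C[C@H:7]([CH:3]=[CH:1]2)[O:8]1`

The two reactions drawn here belong to one class: read from left to right, each is a hetero-Diels-Alder reaction of a diene with a heterodienophile.

One change separates the two: the methyl member carries a methyl group on C9, and the chloro member carries a chloro group on that same atom. Each diene is a cyclopentadiene, its five-membered ring made of C9, C1, C3, C7 and a methylene carbon, with double bonds at C9-C1 and C3-C7. The partner in both is acetaldehyde, with C2 double-bonded to O8 and a methyl group on C2. Two bonds form in each member: C9-C2 and C7-O8. No bond breaks outright. C9-C1, C3-C7 and C2-O8 each drop to a single bond, and C1-C3 rises to a double bond. The changed group sits directly on a reacting atom, C9, which gains the new bond to C2. Each product is a bridged bicycle: a six-membered ring of C9, C2, O8, C7, C3 and C1, spanned by the methylene carbon between C9 and C7, with the changed group on bridgehead C9.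

At 1.0 kcal/mol or less a gap counts as too close to call; the two barriers have the same kind of zero: the separated molecules; one set of geometries, from the gas phase, serves both media; the kind of energy and the level stay the same throughout: electronic energy, at B3LYP-D3(BJ)/def2-SVP. In the gas phase the barrier is 17.9 kcal/mol for the methyl member and 16.8 kcal/mol for the chloro member; between the two lies a gap of 1.1 kcal/mol, the chloro member being the lower. In a conductor-like polarizable continuum model of acetonitrile, the methyl member has a barrier of 19.0 kcal/mol and the chloro member one of 18.1 kcal/mol, a gap of 0.9 kcal/mol: too close to call. Between the gas phase and the conductor-like model of acetonitrile the two barriers move by +1.1 kcal/mol (the methyl member) and +1.3 kcal/mol (the chloro member); the chloro member's barrier less the methyl member's makes a gap of -1.1 kcal/mol before the change and of -0.9 kcal/mol after, a move of 0.2 kcal/mol. Over 501 counted pairs, made of 513 reactions of this class, the median size of a barrier's move is 0.9 kcal/mol, that of a gap's move 0.6 kcal/mol; 1.3 kcal/mol or less is the move of eight gaps in ten; counted over the 350 pairs whose gap is called in the gas phase: the same order in the conductor-like model of acetonitrile in 322, the other order in none, too close to call in 28; this pair is among those counted. With a further pair of the class in view, the gap in the conductor-like model of acetonitrile is usually found within 1.3 kcal/mol of the gap in the gas phase; the barriers themselves move somewhat further: 0.9 kcal/mol in the median against 0.6 kcal/mol, less than twice as far; the 1.3 kcal/mol comes from the spread of the gaps' moves and says nothing of the error of the continuum model. For this pair the gap's move is 0.2 kcal/mol: within the 1.3 kcal/mol that covers eight cases of ten; the order of the two is called in the gas phase and too close to call in the conductor-like model of acetonitrile.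

How often such an estimate holds was counted on some computed cases of the class; for further cases it may hold less often.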